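A: The forecaster could see the drawn structures, the bonds that change, the level, the medium and what was asked. It could not see any number of the calculation. The step in front of it was `C[C@H:3]1[C:2](=[O:6])[CH2:5][CH:9]=[C:4]1c1cccc([N+](=O)[O-])c1>>C/[CH:3]=[C:4](/c1cccc([N+](=O)[O-])c1)[CH:9]=[CH2:5].[C-:2]#[O+:6]`.

B: What does the drawing hold?

A: The left side is a five-membered cyclic ketone. C2 carries the carbonyl oxygen O6 and is bonded to C3 and C5. C3 bears a methyl group, C4 bears a nitro-substituted aryl ring, C4 and C9 share the ring double bond, and C5 is the methylene.

The step drawn here, read from left to right, is a cheletropic loss of carbon monoxide from a cyclic ketone to a diene.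

B: So C3-C2 and C5-C2 both break, and C2 leaves with O6. What stays behind?

A: A chain in which C3-C4 and C9-C5 are drawn double and C4-C9 is drawn single, while C2-O6 goes from double to triple in the departing carbon monoxide.

B: How did the forecaster get to a barrier?

A: The forecaster reasoned that two bonds must be largely undone before the diene gains its conjugation. It thought the methyl group and the aryl-bearing carbon should lower the cost a little.

B: And the two breaking bonds?

A: The forecaster reasoned that C3-C2 would be the weaker bond because C3 carries a methyl group and sits next to the aryl-bearing C4. It expected C3-C2 to stretch further. It expected C5-C2 to the plain methylene to stretch less.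

B: What look did it give the transition state?

A: It expected both bonds to be stretched yet far from broken. The diene should be partly conjugated at that point. The transition state should therefore sit roughly midway between reactant and products.

B: Now the calculation. How high is the climb?

A: For the energies, barriers are counted from the reactant at its lowest located minimum; unless something else is named they are given in electronic energy, in the gas phase, at ωB97M-V/def2-TZVP//B3LYP-D3(BJ)/def2-SVP. In the calculation, on the geometries optimised at B3LYP-D3(BJ)/def2-SVP, the saddle point's and those of the minima on both sides, the barrier in electronic energy above the reactant at its lowest located minimum in the gas phase comes to 57.5 kcal/mol at B3LYP-D3(BJ)/def2-SVP, 59.3 kcal/mol at M06-2X/6-31G(d), 60.5 kcal/mol at PBE0-D3(BJ)/def2-TZVP, 61.8 kcal/mol at ωB97X-D/def2-TZVP and 59.7 kcal/mol at ωB97M-V/def2-TZVP. The blind forecast of 42.0 kcal/mol for the barrier in electronic energy above the reactant at its lowest located minimum at ωB97M-V/def2-TZVP//B3LYP-D3(BJ)/def2-SVP in the gas phase lies 17.7 kcal/mol under the calculated value.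

B: What does a continuum medium do to that barrier?

A: Going from the gas phase to a conductor-like polarizable continuum model of toluene at B3LYP-D3(BJ)/def2-SVP, in electronic energy, raises the barrier, counted from the reactant at its lowest located minimum, by 1.2 kcal/mol. Beside that, going from the gas phase to the SMD (solvation model based on density) continuum model of acetonitrile at B3LYP-D3(BJ)/def2-SVP, in electronic energy, raises the barrier, counted from the reactant at its lowest located minimum, by 3.4 kcal/mol.

B: And the whole step?

A: It comes with a reaction energy of 26.2 kcal/mol in electronic energy between the separate, relaxed molecules of the two sides at ωB97M-V/def2-TZVP//B3LYP-D3(BJ)/def2-SVP in the gas phase.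

B: Back to the geometry. What about the bond to the methyl-bearing carbon?

A: The optimised structures have a C3-C2 distance of 1.54 Å at the reactant end of the path and a C3-C2 distance of 2.02 Å at the transition state. The forecast of 2.25 Å for C3-C2 is 0.23 Å longer than the calculated value.

B: And the methylene side?

A: There the path shows a C5-C2 distance of 1.53 Å at the reactant end of the path and a C5-C2 distance of 2.28 Å at the transition state. The forecast of 2.05 Å for C5-C2 is 0.23 Å shorter than the calculated value.

B: What is the shape of the path?

A: The path runs in one stage.

B: How far have the bonds come at the saddle point?

A: On the conventions, the charges are IAO charges and the bond orders are of Wiberg's kind, in the IAO basis, at B3LYP-D3(BJ)/def2-SVP. The transition state carries a C3-C2 bond order of 0.45 at the transition state and a C5-C2 bond order of 0.33. In the forming diene it carries a C3-C4 bond order of 1.31, a C9-C5 bond order of 1.49 and a C4-C9 bond order of 1.36. The departing fragment has a C2-O6 bond order of 2.25. As for progress, C3-C2 stands at 52% of its change in bond order, and C5-C2 stands at 67% of its change in bond order. On average the two breaking bonds stand at 60% of their change in bond order. The blind forecast that the transition state would be central holds: this is a central transition state.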